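Let us begin with the bonds that have to be made and broken in this step: `FC(F)(F)[C:4]1=[C:7](C(F)(F)F)[C@@:8]2(c3cccc(Cl)c3)O[C@@H:9]1[CH:3]=[CH:5]2>>FC(F)(F)[c:4]1[c:7](C(F)(F)F)[c:8](-c2cccc(Cl)c2)o[cH:9]1.[CH:5]#[CH:3]`. What do you see going? Two bonds break, C8-C5 and C9-C3, and those are the two links that tie the C3-C5 unit to the ring. No new bond joins two atoms that were apart. What happens to the bonds that stay? C3-C5 is drawn double on the left and rises to a triple bond on the right, and it leaves as `C#C`. In the other fragment, C8-C7 rises to a double bond, C4-C9 rises to a double bond, and C7-C4 drops to a single bond. Look at what remains: C8 keeps its chlorophenyl group, C4 and C7 each keep a trifluoromethyl group, and the oxygen bridge between C8 and C9 becomes part of a five-membered ring, `FC(F)(F)c1coc(-c2cccc(Cl)c2)c1C(F)(F)F`. The step drawn here, read from left to right, is a retro-Diels-Alder loss of an alkyne from a 7-oxanorbornadiene to a furan.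

What can you ask of this step? How high is the barrier, how far does that number differ from one level to the next, and where do the two ends of the step lie relative to each other? The saddle point and the minima on both sides were optimised at B3LYP-D3(BJ)/def2-SVP, and every other level in this case is a single point on those geometries. The level is B3LYP-D3(BJ)/def2-SVP in the gas phase and the energies are given in electronic energy, unless something else is named; a barrier is counted from the reactant at its lowest located minimum.

What does the geometry's own level give? You get a barrier in electronic energy above the reactant at its lowest located minimum at B3LYP-D3(BJ)/def2-SVP in the gas phase that comes to 34.0 kcal/mol. Change the level for a single point, and the calculation returns a barrier in electronic energy above the reactant at its lowest located minimum at B3LYP/6-31G(d)//B3LYP-D3(BJ)/def2-SVP in the gas phase that comes to 35.1 kcal/mol. And the remaining level? It yields a barrier in electronic energy above the reactant at its lowest located minimum at ωB97X-D/def2-SVP//B3LYP-D3(BJ)/def2-SVP in the gas phase that comes to 41.3 kcal/mol.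

Now turn to the two ends of the step. Where do the separated products lie relative to the reactant? Start again at the geometry's own level, with a reaction energy of 12.1 kcal/mol in electronic energy between the separate, relaxed molecules of the two sides at B3LYP-D3(BJ)/def2-SVP in the gas phase. The next level has a reaction energy of 6.9 kcal/mol in electronic energy between the separate, relaxed molecules of the two sides at B3LYP/6-31G(d)//B3LYP-D3(BJ)/def2-SVP in the gas phase. The remaining level has a reaction energy of 17.4 kcal/mol in electronic energy between the separate, relaxed molecules of the two sides at ωB97X-D/def2-SVP//B3LYP-D3(BJ)/def2-SVP in the gas phase.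

Finally, set each of the other levels beside the geometry's own, for the barrier alone and in the same order. Going from B3LYP-D3(BJ)/def2-SVP to B3LYP/6-31G(d)//B3LYP-D3(BJ)/def2-SVP, in electronic energy in the gas phase, raises the barrier, counted from the reactant at its lowest located minimum, by 1.1 kcal/mol. Then, going from B3LYP-D3(BJ)/def2-SVP to ωB97X-D/def2-SVP//B3LYP-D3(BJ)/def2-SVP, in electronic energy in the gas phase, raises the barrier, counted from the reactant at its lowest located minimum, by 7.3 kcal/mol.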